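A dioxolane ring stands on one end of an open carbon chain and a bare methylene closes the other: `C1COC([CH2:8]/[CH:6]=[CH:5]\[CH:10]=[CH:7]/[CH:9]=[CH2:4])O1>>C1COC(/[CH:8]=[CH:6]/[CH:5]=[CH:10]\[CH:7]=[CH:9]/[CH3:4])O1`. As drawn, from left to right, this step is a [1,7]-sigmatropic hydrogen shift.

Note to self: read the reactant carefully. The ring is five-membered, with two oxygens, two ring methylenes, and one ring carbon flanked by both oxygens; that carbon holds one hydrogen and the open chain. The chain has seven carbons, in the order C8, C6, C5, C10, C7, C9, C4. C8 is the saturated one: it is bonded to the ring carbon and to C6, and it bears two hydrogens, one of them H8. The ring oxygens stand two bonds away from C8. Three carbon-carbon double bonds alternate along the rest of the chain: C6-C5, C10-C7 and C9-C4, joined by the single bonds C5-C10 and C7-C9. C6-C5 and C10-C7 are both drawn cis. C4 is the methylene end, with two hydrogens and no substituent, and C6, C5, C10, C7 and C9 bear one hydrogen each. C8 and C4 are the two termini of the chain, with five carbons between them.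

One bond forms and one breaks: H8-C4 forms, and H8-C8 breaks. The other six changes are changes of order along the chain. C8-C6 rises to a double bond, C5-C10 rises to a double bond, and C7-C9 rises to a double bond. C6-C5 drops to a single bond, C10-C7 drops to a single bond, and C9-C4 drops to a single bond. The dioxolane ring is drawn the same on both sides.

The product has a methyl group at C4, made up of H8 and the two hydrogens already there. C8 now bears one hydrogen and the ring, and its new double bond to C6 is drawn trans. The new double bonds C5-C10 and C7-C9 are both drawn cis.

In this class one molecule passes through the saddle point; level, geometries and harmonic frequencies: B3LYP-D3(BJ)/def2-SVP; an ideal gas, 298.15 K, 1 atm; barriers count from the reactant at its lowest located minimum. From electronic to Gibbs free energy a barrier adds three changes: zero-point energy, thermal enthalpy, and entropy times minus the temperature. 22.8 kcal/mol in electronic energy, 21.2 kcal/mol in free energy: a correction of -1.6 kcal/mol. 333 reactions counted for the class: a median correction of -0.6 kcal/mol, four in five between -1.4 kcal/mol and 0.0 kcal/mol; here it lies under that range. A margin of 0.8 kcal/mol around the electronic barrier less 0.6 kcal/mol took in at least four in five of these reactions: keep it for a further reaction. 22.8 kcal/mol less 0.6 kcal/mol leaves 22.2 kcal/mol; computed: 21.2 kcal/mol; the gap, 1.0 kcal/mol, lies outside the margin.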